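`CC[CH:9]=[N+:8]=[N-:4].CCO[C:6]#[CH:5]>>CCO[C:6]1=[CH:5][N:4]=[N:8][C@H:9]1CC`

`CC[CH:9]=[N+:8]=[N-:4].C[C:6]#[CH:5]>>CC[C@@H:9]1[N:8]=[N:4][CH:5]=[C:6]1C`

Each of the two reactions drawn here, read from left to right, is a 1,3-dipolar cycloaddition of a diazo compound to an alkyne.

Both reactions start from the same diazo compound, diazopropane, whose chain of three atoms runs from C9 through N8 to N4, with a positive formal charge on N8 and a negative one on N4. C9 bears one hydrogen and an ethyl group. The partner in each case is a terminal alkyne with the triple bond C6-C5, and C5 bears a hydrogen. In both reactions two bonds form, C9-C6 and N4-C5. No bond breaks outright as drawn: C9-N8 drops to a single bond, C6-C5 becomes a double bond, and the two formal charges disappear. The one group that is changed is the substituent on C6. In the ethoxy member the alkyne is ethoxyethyne, and C6 carries the oxygen of an ethoxy group; in the methyl member the alkyne is propyne, and C6 carries a methyl group. This group stands directly on a reacting atom, one end of the new bond C9-C6. Each product is a neutral five-membered ring of C9, N8, N4, C5 and C6, with a double bond between the two nitrogens; the ethoxy member's ring keeps the ethoxy group on C6, the methyl member's the methyl group.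

The energies at both levels rest on the geometries optimised at B3LYP-D3(BJ)/def2-SVP; gaps of 1.0 kcal/mol or less are left uncalled; the numbers compared are electronic energies in the gas phase; the zero of both barriers is the separated molecules. For the ethoxy member the barrier at B3LYP-D3(BJ)/def2-SVP is 9.3 kcal/mol, for the methyl member it is 13.4 kcal/mol, a gap of 4.1 kcal/mol with the ethoxy member as the lower. At B3LYP-D3(BJ)/def2-TZVP one finds a barrier of 11.8 kcal/mol for the ethoxy member and of 15.5 kcal/mol for the methyl member, a gap of 3.7 kcal/mol with the ethoxy member as the lower. Between B3LYP-D3(BJ)/def2-SVP and B3LYP-D3(BJ)/def2-TZVP the two barriers move by +2.5 kcal/mol (the ethoxy member) and +2.1 kcal/mol (the methyl member); with its sign, as the methyl member's barrier less the ethoxy member's, the gap reads +4.1 kcal/mol and then +3.7 kcal/mol: a move of 0.4 kcal/mol. Taking the counted pairs of the class together, 560 pairs of 484 reactions, the median size of a barrier's move is 2.5 kcal/mol, that of a gap's move 0.4 kcal/mol; 1.0 kcal/mol or less is the move of eight gaps in ten; the order that is called at B3LYP-D3(BJ)/def2-SVP, in 403 pairs, stands at B3LYP-D3(BJ)/def2-TZVP in 353, is turned round in 1 and is too close to call in 49; the class's count takes in this pair too. For a further pair of this class, the estimate of the gap at B3LYP-D3(BJ)/def2-TZVP is the gap at B3LYP-D3(BJ)/def2-SVP, to within 1.0 kcal/mol in eight cases of ten; the barriers themselves move at least twice as far: 2.5 kcal/mol in the median against 0.4 kcal/mol; none of these numbers says how accurate either level is. For this pair the gap's move is 0.4 kcal/mol: within the 1.0 kcal/mol that covers eight cases of ten; the pair's order holds: the ethoxy member has the lower barrier at B3LYP-D3(BJ)/def2-SVP and at B3LYP-D3(BJ)/def2-TZVP.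

How often such an estimate holds was counted on some computed cases of the class; for further cases it may hold less often.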